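`c1ccc([C@@H:1]2[C:5](C3CC3)=[CH:8][CH2:2][N:6]=[N:3]2)cc1`

I start with what is drawn. C1 carries a phenyl group and one hydrogen, and it is bonded to N3. C5 is bonded to C1 and carries a cyclopropyl group. C5 is joined to C8 by a double bond. C2 is a plain methylene, bonded to C8 and to N6. N3 and N6 share a double bond. The ring has six atoms.

I write the step out: `c1ccc([C@@H:1]2[C:5](C3CC3)=[CH:8][CH2:2][N:6]=[N:3]2)cc1>>c1ccc(/[CH:1]=[C:5](/C2CC2)[CH:8]=[CH2:2])cc1.[N:3]#[N:6]`. The step drawn here, read from left to right, is a retro-Diels-Alder loss of dinitrogen from a 3,6-dihydropyridazine to a diene.

Now the bookkeeping. Two bonds break, C1-N3 and C2-N6. C1-C5 rises to a double bond. C8-C2 rises to a double bond. C5-C8 drops to a single bond. N6-N3 goes from a double bond to a triple bond.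

Next, what the structures would suggest. The forecaster reasoned that the phenyl group on C1 would delocalize radical or cationic character developing there. It thought that C2 would get no such help. It expected C1-N3 to lengthen before C2-N6. The forecaster pictured a single event with no intermediate and no second stage. The forecaster expected an early transition state because the loss of so stable a small molecule should release a great deal of energy. The forecaster thought the barrier would be lowered by the phenyl group at C1 and by the cyclopropyl group at C5.

To follow the path I need a common scale. Barriers are counted from the minimum at the reactant end of the path; unless something else is named they are given in electronic energy, in the gas phase, at B3LYP-D3(BJ)/def2-SVP. The bond orders are of Wiberg's kind, in the IAO basis and the charges are IAO charges.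

I commit to two bonds to watch, C1-N3 and C2-N6. In the calculation, 4% into the stretch of the path in which the bonds change, the electronic energy at B3LYP-D3(BJ)/def2-SVP in the gas phase stands at 4.2 kcal/mol above the minimum at the reactant end of the path; C1-N3 is 1.64 Å long (bond order 0.83), C2-N6 is 1.52 Å long (0.92).

I want the top of the climb next. Where does the transition state lie? The transition state comes at 31% of the stretch of the path in which the bonds change.

How high is it? The calculation gives a 10.7 kcal/mol barrier in electronic energy above the minimum at the reactant end of the path at B3LYP-D3(BJ)/def2-SVP in the gas phase. Beside it I set a 15.2 kcal/mol barrier in electronic energy above the minimum at the reactant end of the path at ωB97M-V/def2-TZVP//B3LYP-D3(BJ)/def2-SVP in the gas phase.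

Now the height. The blind forecast of 27.0 kcal/mol for the barrier in electronic energy above the minimum at the reactant end of the path at B3LYP-D3(BJ)/def2-SVP in the gas phase came out 16.3 kcal/mol too high. As for the position of the saddle point, the blind forecast that the transition state would be early holds: judged by how far the bond changes have come, the transition state is early. The forecast that the path would run in one stage holds: the path has a single stage.

I turn to the sequence. Do C1-N3 and C2-N6 change together or one after the other? C1-N3 reaches half of its change at 34% of the stretch of the path in which the bonds change, and C2-N6 reaches half of its change at 41% of that stretch. The blind forecast that C1-N3 would change before C2-N6 along the path has the numbers leaning for it: they put C1-N3 ahead, though not by enough on every measure for a firm call.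

Now C1-N3 and C2-N6 once more. 50% into the stretch of the path in which the bonds change, the electronic energy at B3LYP-D3(BJ)/def2-SVP in the gas phase stands at 5.3 kcal/mol above the minimum at the reactant end of the path; C1-N3 is 2.14 Å long (bond order 0.27), C2-N6 is 1.97 Å long (0.34). At 50% of that stretch the path is not yet at its end: the energy there lies 35.9 kcal/mol above the minimum at the product end of the path. For the whole step the calculation finds a -30.6 kcal/mol reaction energy in electronic energy between the minima at the two ends of the path at B3LYP-D3(BJ)/def2-SVP in the gas phase.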